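Let us put the step on the board: `CC1(c2c(CC(O1)(C)C)c(C(N)=O)c(s2)NC(=O)c1cccn[c:5]1[O-:7])C.C[CH2:1][Br:2]>>c1(c2c(sc1NC(c1[c:5](nccc1)[O:7][CH2:1]C)=O)C(OC(C2)(C)C)(C)C)C(=O)N.[Br-:2]`. O7 carries the formal negative charge and sits on C5, a carbon of the pyridine ring. C5 has the ring nitrogen on one side; on the other side stands the ring carbon that bears the amide carbonyl, whose nitrogen links to the sulfur-containing ring. The other partner offers C1, a methylene carbon that holds a methyl group and Br2. Between the two sides of the arrow, O7-C1 forms and C1-Br2 breaks, and Br2 appears as bromide. What happens here is a halide displacement at carbon by an aryloxide.

How high is the saddle point between them? And when we say the barrier, which kind of energy do we mean, and which zero? We need a convention for the board: barriers start from the separated molecules, as gas-phase electronic energy, unless noted. The source of both energies and geometries is a neural network potential named OrbMol v2. The calculation gives the step a 5.2 kcal/mol barrier in electronic energy above the isolated molecules. The path started from a single starting conformer.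

Next we change the kind of energy. The treatment of low modes after Grimme places the entropy of each vibration between that of a harmonic oscillator and that of a free rotor, closer to the rotor the softer the vibration, while zero-point energy and enthalpy stay harmonic. The barrier measured from the separate molecules goes up by 13.4 kcal/mol once free energy (low modes after Grimme, 298 K, 1 atm) is used instead of electronic energy. The same saddle point now carries an 18.6 kcal/mol barrier in free energy above the separated molecules.

Which zero do we take? The two molecules can lie apart, or they can lie together as a bound pair on the reactant side, and that minimum is a zero of its own. The electronic barrier is 14.4 kcal/mol higher from the complex of both partners than from the isolated molecules. The saddle point then carries a 19.6 kcal/mol barrier in electronic energy above the complex of both partners. Its counterpart on our board is a 19.5 kcal/mol barrier in free energy above the complex of the two partners. The potential mimics ωB97M-V/def2-TZVPD.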